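In `CC[C:7](C)=[C:9]=O.O=[C:4]=[CH:6]C(F)(F)F>>CC[C@:7]1(C)[C:9](=O)[C@@H:6](C(F)(F)F)[C:4]1=O`, an ethyl group and a methyl group sit on C7 of one molecule, while a trifluoromethyl group and a hydrogen sit on C6 of the other. As drawn, from left to right, this step is a [2+2] cycloaddition of two ketenes to a cyclobutane-1,3-dione. The ketene `CC[C:7](C)=[C:9]=O` has a chain of three atoms joined by two double bonds: C7 is double-bonded to C9, and C9 is double-bonded to its oxygen. C7 carries the two alkyl groups and bears no hydrogen, and C9 bears nothing beyond C7 and the oxygen. The ketene `O=[C:4]=[CH:6]C(F)(F)F` has the corresponding chain: C6 is double-bonded to C4, and C4 is double-bonded to its oxygen. C4 bears nothing beyond C6 and the oxygen. Each molecule brings one carbon-carbon double bond to the reaction, C7-C9 in one and C6-C4 in the other. The new connections are crossed: the substituted carbon of each ketene bonds to the carbonyl carbon of its partner. C7-C4 forms, and C9-C6 forms. In the same step, C7-C9 drops to a single bond and C6-C4 drops to a single bond. Both carbon-oxygen double bonds remain as drawn, and all atoms of both ketenes remain in the product. The product `CC[C@:7]1(C)[C:9](=O)[C@@H:6](C(F)(F)F)[C:4]1=O` contains a new four-membered carbon ring, in which the carbonyl carbons C9 and C4 are separated by C7 on one side and C6 on the other. C7 is now a quaternary stereocentre bearing the ethyl and methyl groups, and C6 is a stereocentre bearing the trifluoromethyl group and the hydrogen. In this class two molecules meet at the saddle point; level, geometries and harmonic frequencies: B3LYP-D3(BJ)/def2-SVP, gas phase; both barriers count from the separated molecules. Added here is the change in zero-point energy, the energy that a molecule's vibrations keep even at absolute zero. The barrier goes from 8.7 kcal/mol in electronic energy to 10.1 kcal/mol with zero-point energy: by +1.4 kcal/mol. 99 reactions counted for the class: a median correction of +1.2 kcal/mol, four in five between +0.7 kcal/mol and +1.7 kcal/mol. A margin of 0.5 kcal/mol around the electronic barrier plus 1.2 kcal/mol took in at least four in five of these reactions: keep it for a further reaction. For this reaction the sum is 9.9 kcal/mol, the computed barrier 10.1 kcal/mol: a gap of 0.2 kcal/mol, inside the margin.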